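`CC[N:3]=[N+:7]=[N-:2].c1coc([C:4]#[CH:9])n1`

Question: what does exchanging the isobutyl group on C4 for an oxazol-2-yl group do to the barrier of this azide-alkyne cycloaddition, and what differs between the two transition states?

Answer: the two reactions as drawn are `CC[N:3]=[N+:7]=[N-:2].c1coc([C:4]#[CH:9])n1>>CC[n:3]1[n:7][n:2][c:4](-c2ncco2)[cH:9]1` for the oxazol-2-yl member and `CC[N:3]=[N+:7]=[N-:2].CC(C)C[C:4]#[CH:9]>>CC[n:3]1[n:7][n:2][c:4](CC(C)C)[cH:9]1` for the isobutyl member. Both start from ethyl azide, `CC[N:3]=[N+:7]=[N-:2]`, with the ethyl group on N3 and with N2 as the terminal nitrogen. The alkyne has C9 as its end, bearing one hydrogen, and C4 as its inner carbon, bearing the group that varies. Two bonds form, N3-C9 and N2-C4, and a ring of five atoms closes. The change sits directly on C4, an atom that gains a bond. In the oxazol-2-yl member, C4 is joined to the carbon that lies between the oxygen and the nitrogen of a five-membered ring. In the isobutyl member, C4 is joined to the methylene carbon of a branched saturated chain.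

From the structures alone, one would expect the isobutyl member to behave like an unactivated alkyne. The forecaster reasoned that the oxazol-2-yl group would conjugate with the triple bond and add an inductive pull. It reasoned that conjugation would lower the empty orbital of the alkyne and narrow the frontier orbital gap. The forecaster expected the oxazol-2-yl member to have the lower barrier by a margin that it guessed in advance.

What follows is electronic energy at ωB97M-V/def2-TZVP on geometries from B3LYP-D3(BJ)/def2-SVP in the gas phase, with each barrier counted from the separated molecules, wherever nothing else is named. The blind forecast that the oxazol-2-yl member would have the lower barrier holds: the barrier in electronic energy above the separated molecules at ωB97M-V/def2-TZVP//B3LYP-D3(BJ)/def2-SVP in the gas phase for the isobutyl member, 20.1 kcal/mol, is higher than that for the oxazol-2-yl member, 18.2 kcal/mol. As for the margin, the blind forecast of 3.0 kcal/mol for the gap by which the oxazol-2-yl member would lie below the other, both barriers taken in electronic energy above the separated molecules at ωB97M-V/def2-TZVP//B3LYP-D3(BJ)/def2-SVP in the gas phase, came out 1.1 kcal/mol too large, which counts as a hit. In the calculation, the barrier in electronic energy above the separated molecules at ωB97M-V/def2-TZVP//B3LYP-D3(BJ)/def2-SVP in the gas phase of the isobutyl member lies 1.9 kcal/mol above that of the oxazol-2-yl member. A second pair of barriers stands beside these: the barrier in electronic energy above the separated molecules at B3LYP-D3(BJ)/def2-SVP in the gas phase for the oxazol-2-yl member, 13.2 kcal/mol, is lower than that for the isobutyl member, 14.6 kcal/mol.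

Now the transition states, where the reacting atoms form a ring of five atoms in both members. The charges are IAO charges and the bond orders are of Wiberg's kind, in the IAO basis, at B3LYP-D3(BJ)/def2-SVP. The transition state is early in both members. The varied group stands on C4. The bond to ask about next is the new bond to that carbon, N2-C4. The calculation finds that N2-C4 at the transition state of the oxazol-2-yl member, 2.31 Å, is longer than that bond at the transition state of the isobutyl member, 2.21 Å. The other new bond, N3-C9, joins the substituted azide nitrogen to the alkyne end. At that bond, N3-C9 at the transition state of the isobutyl member, 2.17 Å, is longer than that bond at the transition state of the oxazol-2-yl member, 2.11 Å. Each member can then be read on its own. Inside the oxazol-2-yl member, N3-C9 at the transition state of the oxazol-2-yl member, 2.11 Å, is shorter than N2-C4, 2.31 Å. Inside the isobutyl member, N3-C9 at the transition state of the isobutyl member, 2.17 Å, is shorter than N2-C4, 2.21 Å, and N3-C9 and N2-C4 are about equally far along at the transition state of the isobutyl member.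

The charges come next, beginning with the carbon that carries the varied group. At C4, the charge on C4 at the transition state of the isobutyl member, -0.04 e, is more positive than that at the transition state of the oxazol-2-yl member, -0.09 e. At the alkyne end, the charge on C9 at the transition state of the isobutyl member, -0.22 e, is more negative than that at the transition state of the oxazol-2-yl member, -0.16 e. On the terminal nitrogen, the charge on N2 at the transition state of the isobutyl member, -0.18 e, is more negative than that at the transition state of the oxazol-2-yl member, -0.14 e. On the substituted nitrogen, the charge on N3 at the transition state of the oxazol-2-yl member, -0.19 e, and that at the transition state of the isobutyl member, -0.20 e, are about the same.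

Where the step ends is the last thing to read: the products are `CC[n:3]1[cH:9][c:4](-c2ncco2)[n:2][n:7]1` and `CC[n:3]1[cH:9][c:4](CC(C)C)[n:2][n:7]1`. In both, a triazole ring carries the ethyl group on N3 and the varied group on C4. For the whole step, the reaction energy in electronic energy between the separate, relaxed molecules of the two sides at ωB97M-V/def2-TZVP//B3LYP-D3(BJ)/def2-SVP in the gas phase for the oxazol-2-yl member, -79.4 kcal/mol, is lower than that for the isobutyl member, -74.5 kcal/mol.

Does the N2-C4 distance at the transition state go along with the barrier in this pair?

In this pair the lower barrier in electronic energy above the separated molecules at ωB97M-V/def2-TZVP//B3LYP-D3(BJ)/def2-SVP in the gas phase goes with the longer N2-C4 distance at the transition state.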